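I take the drawing as it stands: `O=[C:3]=[C:8](F)F.COC(OC)[C:1]#[C:5]C>>COC(OC)[C:1]1=[C:5](C)[C:3](=O)[C:8]1(F)F`. Two bonds have to form, C8-C1 and C3-C5. C8-C3 drops to a single bond. C5-C1 goes from a triple bond to a double bond. The product carries a four-membered ring. The step drawn here, read from left to right, is a [2+2] cycloaddition of a ketene with an alkyne to a cyclobutenone.

Now the neighbours of the reacting atoms. C8 carries two fluorines. C3 carries the oxygen. C1 carries a carbon with two methoxy groups on it, and C5 carries a methyl group. Partner A is `O=[C:3]=[C:8](F)F`, which bears C3 and C8, and partner B is `C[C:5]#[C:1]C(OC)OC`, which bears C1 and C5. So each new bond joins partner A to partner B.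

That leaves me three questions. Do C8-C1 and C3-C5 form in step, or does one run ahead? Which partner gives electrons to the other? What does it cost to bend each partner into shape? I take them in turn.

I go to the saddle point. The optimised structure has C8-C1 at 2.71 Å and C3-C5 at 1.95 Å at the transition state. The finished ring has C8-C1 measuring 1.52 Å at the product end of the path and C3-C5 measuring 1.50 Å. To say how far each bond has come, I fix my terms: charges are IAO charges and bond orders are Wiberg bond orders in the IAO basis, at B3LYP-D3(BJ)/def2-SVP. C3-C5 stands at 33% of its change in bond order at the transition state, while C8-C1 stands at 8% of its change in bond order. The two multiple bonds carry a bond order of 1.49 for C8-C3 and a bond order of 2.38 for C5-C1. Along the path C3-C5 changes before C8-C1. I look at the motion next. The saddle point has a single imaginary frequency of 301i cm-1, and C3-C5 makes up 95% of the stretching of the two forming bonds in the imaginary mode. What shape does the whole path take? The path runs in two stages through a single transition state, with no minimum between them. Where on it does the saddle point lie? The transition state is early.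

On to the electrons. Partner B has given up 0.24 e of charge at the transition state. Energies come next, and I pin down their meaning: unless something else is named, barriers are counted from the complex of the two partners and given in free energy (low modes after Grimme, 1 M), in the gas phase, at ωB97M-V/def2-TZVP//B3LYP-D3(BJ)/def2-SVP. Which pair of frontier orbitals lies closer? The gap from the HOMO of partner A to the LUMO of partner B at B3LYP-D3(BJ)/def2-SVP, 7.5 eV, is larger than the gap from the HOMO of partner B to the LUMO of partner A at B3LYP-D3(BJ)/def2-SVP, 4.3 eV.

Now the price of bending. The electronic distortion energy of partner B at B3LYP-D3(BJ)/def2-SVP in the gas phase, 3.2 kcal/mol, is smaller than that of partner A, 16.0 kcal/mol. What do the bent partners get back from each other? The calculation has an electronic interaction energy of -19.3 kcal/mol between the two distorted partners at the transition state at B3LYP-D3(BJ)/def2-SVP in the gas phase.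

How high is the step? I arrive at a barrier of 12.3 kcal/mol above the complex of the two partners, in free energy (low modes after Grimme, 1 M) at ωB97M-V/def2-TZVP//B3LYP-D3(BJ)/def2-SVP in the gas phase. Where does it end? The step closes with a reaction energy that comes to -64.2 kcal/mol between the minima at the two ends of the path, in free energy (low modes after Grimme, 1 M) at ωB97M-V/def2-TZVP//B3LYP-D3(BJ)/def2-SVP in the gas phase.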